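In `C[C:3]#[N+:6][CH2-:7].CCC/[CH:2]=[CH:4]\C>>CCC[C@H:2]1[CH2:7][N:6]=[C:3](C)[C@H:4]1C`, the groups on the reacting atoms can be read off directly: C3 carries a methyl group and a triple bond to N6, while C7 is a methylene end with a formal negative charge, bonded to the formally positive N6. In the other molecule, C2 carries a propyl group, C4 carries a methyl group, and each of the two also bears one hydrogen. As drawn, from left to right, this step is a 1,3-dipolar cycloaddition of a nitrile ylide to an alkene. Partner A is `[CH2-:7][N+:6]#[C:3]C`, which bears C3, N6 and C7, and partner B is `C/[CH:4]=[CH:2]\CCC`, which bears C2 and C4.

Two bonds form, C3-C4 and C7-C2. C4-C2 drops to a single bond. The product holds a five-membered ring with a carbon-nitrogen double bond, and no formal charge remains. Do the new bonds form in one event, or does one precede the other? Where on the way from reactants to product does the saddle point lie?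

The optimised saddle point, with a single imaginary frequency of 348i cm-1, has C3-C4 at 2.40 Å and C7-C2 at 2.54 Å at the transition state. By bond order is meant the Wiberg bond order in the IAO basis, by charge the IAO charge, at B3LYP-D3(BJ)/def2-SVP. How far has each new bond come? The same structure has a C3-C4 bond order of 0.24 at the transition state and a C7-C2 bond order of 0.23. Among the bonds already present, it has a C4-C2 bond order of 1.66 and a C7-N6 bond order of 1.43. On average the two forming bonds stand at 24% of their change in bond order, and the transition state is early. As for the timing, along the path C7-C2 and C3-C4 change together, and along the path the bonds change in one stage.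

Which pairing of filled and empty orbitals across the two partners is the closer one? The gap from the HOMO of partner A to the LUMO of partner B at B3LYP-D3(BJ)/def2-SVP, 6.0 eV, is smaller than the gap from the HOMO of partner B to the LUMO of partner A at B3LYP-D3(BJ)/def2-SVP, 6.4 eV.

How high is the climb to this structure? Here the level is ωB97M-V/def2-TZVP//B3LYP-D3(BJ)/def2-SVP in the gas phase, energies are told in free energy (harmonic, 1 atm) and a barrier is measured from the separated molecules, save where something else is named. The computed path has a 22.1 kcal/mol barrier at ωB97M-V/def2-TZVP//B3LYP-D3(BJ)/def2-SVP in the gas phase, in free energy (harmonic, 1 atm), above the separated molecules. Where does the step end? In the calculation, it ends with a -56.7 kcal/mol reaction energy at ωB97M-V/def2-TZVP//B3LYP-D3(BJ)/def2-SVP in the gas phase, in free energy (harmonic, 1 atm), between the separate, relaxed molecules of the two sides.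

What does it cost, in electronic energy, to bend each partner into its shape at the saddle point? The electronic distortion energy of partner A at B3LYP-D3(BJ)/def2-SVP in the gas phase, 11.1 kcal/mol, is larger than that of partner B, 6.0 kcal/mol. Against this cost stands the attraction between the bent partners: the 11.1 kcal/mol of electronic energy to distort partner A, the 6.0 kcal/mol of electronic energy to distort partner B and the electronic interaction energy of -10.8 kcal/mol between them add up to the barrier of 6.3 kcal/mol in electronic energy above the separated molecules at B3LYP-D3(BJ)/def2-SVP in the gas phase.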